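Look at this reaction with me: `C(CCCC=C)C/C=C\[C@H](C#CC#C[C@@H]([C@H:8](C)O)O)O.C1(c2ccccc2C(=O)[N:1]1[O:7])=O>>C(C#C[C@H](O)/C=C\CCCCCC=C)#C[C@H](O)[C:8](C)O.c12ccccc2C([N:1]([OH:7])C1=O)=O`. The forecaster thought that the oxygen radical O7 would pull H8 from C8. That would leave a radical on C8 and a new H8-O7 bond. The forecaster saw the structures, the changing bonds, the method and what was asked, and no number. Read left to right, the step is a hydrogen atom transfer to the phthalimide N-oxyl radical.

How easily should the hydrogen come off? The forecaster reasoned that the hydroxyl group on C8 would weaken the carbon-hydrogen bond through lone pair donation into the developing radical. It reasoned that the same group would make C8 hydridic enough for the electrophilic oxyl radical. Polar effects should therefore help the transition state. The forecaster thought that the neighbouring hydroxyl-bearing carbon and the electron-withdrawing diyne would slightly reduce that hydridic character.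

And the balance of bonds? The forecaster judged the oxygen-hydrogen bond made here to be somewhat weaker than the carbon-hydrogen bond broken, so the step should be mildly endergonic. Loss of zero-point energy in the stretching mode should lower the barrier.

What should you picture at the transition state? A slightly uphill step should give a slightly late transition state. The transferring hydrogen should sit a little nearer the oxygen. The forecaster pictured a near-linear transfer between carbon and oxyl oxygen, and it guessed one length for each of the two bonds to H8.

Now turn to the calculation. Numbers mean gas-phase free energy (low modes after Grimme, 1 atm and 298 K), measured from the partners' complex. A neural network potential named OrbMol v2 gave both energies and geometries. The potential was built to copy ωB97M-V/def2-TZVPD. A small network taught on like steps at the potential's target DFT level corrected the electronic energies.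

Compare the two sides of the step first. The calculation shows a 9.9 kcal/mol reaction energy between the two end minima, with the products together as one complex. And how high is the climb between them? It comes out as a barrier of 15.7 kcal/mol. The blind guess of 12.0 kcal/mol for the barrier proved 3.7 kcal/mol too low. The start is one located arrangement of the partners, in one conformer, which need not be the lowest.

Next, look at the bonds around the transferring hydrogen. What happens to N1-O7, the bond beside the radical oxygen? The optimised structures give N1-O7 of length 1.25 Å at the path's start, N1-O7 at 1.32 Å at the transition state and N1-O7 at 1.36 Å at the product end of the path.

Where does the bond that breaks stand? The reactant has C8-H8 of length 1.10 Å in the path's first minimum, and the saddle point has C8-H8 measuring 1.29 Å in the transition structure. The forecast of 1.30 Å for C8-H8 was 0.01 Å too long.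

And the bond that forms? The product has H8-O7 at 0.99 Å at the path's end. The saddle point has H8-O7 at 1.25 Å. The forecast of 1.21 Å for H8-O7 ended up 0.04 Å too short. The drawing leaves out a hydrogen bond from a hydroxyl hydrogen that stays on its atom to a carbonyl oxygen (two bonds from N1), present at the saddle point and at the end. The thermal terms stem from the uncorrected potential.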